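The nitrile ylide `[CH:3]#[N+:7][CH2-:2]` carries nothing but hydrogen on its two carbon termini: one hydrogen on C3 and two on C2, with no further group on either. N7 stands between these two carbons and bears the formal positive charge, while C2 bears the formal negative charge. The alkene `C/[CH:9]=[CH:4]/OC` is substituted at both carbons of its double bond. C4 bears a methoxy group, attached through its oxygen, and one hydrogen; C9 bears a methyl group and one hydrogen. As drawn, the methoxy and methyl groups stand trans to each other across C4-C9. With labels on the reacting atoms, the reaction is `[CH:3]#[N+:7][CH2-:2].CO/[CH:4]=[CH:9]/C>>CO[C@H:4]1[CH:3]=[N:7][CH2:2][C@@H:9]1C`. The step drawn here, read from left to right, is a 1,3-dipolar cycloaddition of a nitrile ylide to an alkene.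

Setting the two sides of the drawn reaction against each other gives the changes in bonding. The unsubstituted terminus C3 of the ylide is joined to the methoxy-bearing carbon C4, so the new bond C3-C4 forms. The methylene terminus C2 is joined to the methyl-bearing carbon C9, so the new bond C2-C9 forms. Two bonds therefore form in this step, one at each carbon of the alkene. C4-C9 drops to a single bond, and C3-N7 drops from a triple to a double bond. Each carbon of the alkene keeps its substituent and its hydrogen, and C2 keeps its two hydrogens. All atoms of both reactants reappear in one molecule, and nothing is lost from either partner.

The product `CO[C@H:4]1[CH:3]=[N:7][CH2:2][C@@H:9]1C` is a five-membered ring of four carbons and one nitrogen, with a methoxy group and a methyl group on neighbouring ring carbons. Its one double bond is a carbon-nitrogen bond, and the carbon of that bond carries a single hydrogen and stands next to the methoxy-bearing ring carbon. The nitrogen is also bonded to a ring methylene group, which stands next to the methyl-bearing ring carbon. The product is drawn without formal charges. C4 and C9 are both drawn as stereocentres in the product, each bearing one hydrogen, one substituent and two ring bonds.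

A bond's progress is the share made of its change in Wiberg bond order from end to end of the path; the energies, electronic, in the gas phase, at B3LYP-D3(BJ)/def2-SVP, count from the complex of the two partners. The barrier comes to 14.3 kcal/mol, the reaction energy to -59.2 kcal/mol. The saddle point has C3-C4 at 2.44 Å (bond order 0.25) and C2-C9 at 2.37 Å (bond order 0.28). There the two forming bonds have come 27% of their way on the mean; in its class, 166 steps computed alike, the median is 23% and eight of ten lie between 17% and 27%: this step lies at the upper edge of that span, within a point of its end. Cut in two at their median reaction energy, -61.9 kcal/mol, these steps part so: the more downhill half has its saddle points at a median of 22%, the other half at 24%: in this class the bonds have come less far at the saddle points of the more downhill steps; this step is of the less downhill half. Three classes computed alike, in the order of their median reaction energies, each with that median and with the median of how far the bonds have come at its saddle points: this step's class, 166 steps: -61.9 kcal/mol, 23%; a 6 pi electrocyclic ring closure, 174 steps: -22.7 kcal/mol, 40%; a loss of carbon monoxide from a furan-2,3-dione to an alpha-oxoketene, 158 steps: +18.8 kcal/mol, 69%. On a next step of this step's class allow for 6 points to either side of the class's median: eight of ten or more of its steps lie within that; less far the more downhill that next step is. For steps of this kind the more reliable ωB97M-V/def2-TZVP puts the reaction energy about 8 kcal/mol lower than B3LYP-D3(BJ)/def2-SVP does, which would make it about -67 kcal/mol for this step. At ωB97M-V/def2-TZVP the median reaction energy for this step's class would be about -70 kcal/mol in place of -61.9 kcal/mol.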